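Student: How high is the barrier when the methylamino nitrogen in `[CH2:4]=[C:5](O)[NH:2][CH2:1][NH:3]C` moves from one carbon to the other, and what does the transition state look like?

Tutor: Let me begin where a forecaster began who saw only the drawn structures. The forecaster thought that nothing in the reactant should prepare it for this change. It reasoned that C4 would act as the nucleophilic end of an enol. To the forecaster, N3 would have to attack a carbon that should be unwilling to receive it. The forecaster argued that the hydroxyl group on C5 and the nitrogen N2 would both push electron density toward C4. It reasoned that the electron pair of the old bond would stay on C1, and that the separated charges would find no medium to steady them. The forecaster judged that the ring of reacting atoms should not be the costly part. The electronic demand was expected to be the costly part, so the forecaster expected a very high barrier. The forecaster pictured the product as lying high above the reactant, so the transition state should look like the product. It expected the new bond to be already fairly short and the old bond to be well stretched.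

Now let us read the structures ourselves, with labels: `C[NH:3][CH2:1][NH:2][C:5](O)=[CH2:4]>>C[NH:3][CH2:4]/[C:5](O)=[NH+:2]\[CH2-:1]`. In the reactant, N3 carries a methyl group and is bonded to the methylene carbon C1. C1 is bonded to N2, N2 to C5, and C5 bears the hydroxyl group and a double bond to the methylene carbon C4. In the product `[CH2-:1]/[NH+:2]=[C:5](/O)[CH2:4][NH:3]C`, N3 sits on C4. The bond N3-C4 forms and the bond C1-N3 breaks. As drawn, C1 ends with a formal negative charge and N2 with a formal positive one. The reacting atoms N3, C1, N2, C5 and C4 make up a ring of five atoms at the transition state.

The geometry comes next, starting with the new bond. The optimised saddle point has N3-C4 at 1.53 Å at the transition state. On that distance, the forecast of 1.85 Å for N3-C4 is 0.32 Å longer than the calculated value. For scale, the same contact ends as N3-C4 at 1.46 Å at the product end of the path. The departing bond starts as C1-N3 at 1.45 Å at the reactant end of the path, and at the saddle point the calculation finds C1-N3 at 1.79 Å at the transition state. The forecast of 2.25 Å for C1-N3 is 0.46 Å longer than the calculated value.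

Lengths tell only part of how far a bond has come, and bond orders tell the rest. A word on terms: by bond order is meant the Wiberg bond order in the IAO basis, by charge the IAO charge, at B3LYP-D3(BJ)/def2-SVP. In these terms N3-C4 has covered 89% of the way to its product bond order at the transition state, while C1-N3 has covered 43% of the way to its product bond order. The two flanking bonds take part as well, with a C1-N2 bond order of 1.31 and a C5-C4 bond order of 1.05, and so does N2-C5, which as drawn rises from a single bond in the reactant to a double bond in the product. Over the forming and breaking pair, on average the two forming and breaking bonds stand at 66% of their change in bond order. As to where the saddle point lies on the path, the blind forecast that the transition state would be late holds: the saddle point is late.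

That leaves your question about the height. The convention: barriers are counted from the minimum at the reactant end of the path; unless something else is named they are given in electronic energy, in the gas phase, at ωB97M-V/def2-TZVP//B3LYP-D3(BJ)/def2-SVP. The end of the path lies at a reaction energy of 44.6 kcal/mol in electronic energy between the minima at the two ends of the path at ωB97M-V/def2-TZVP//B3LYP-D3(BJ)/def2-SVP in the gas phase. For the climb itself the computed result is a barrier of 72.8 kcal/mol in electronic energy above the minimum at the reactant end of the path at ωB97M-V/def2-TZVP//B3LYP-D3(BJ)/def2-SVP in the gas phase. Against this number, the blind forecast of 58.0 kcal/mol for the barrier in electronic energy above the minimum at the reactant end of the path at ωB97M-V/def2-TZVP//B3LYP-D3(BJ)/def2-SVP in the gas phase lies 14.8 kcal/mol under the calculated value.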